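The bonds to make and break come straight off the drawing: `c1ccc(O[C:1]([CH:8]=[C:5]=[O:2])=[O:9])cc1.C1CC1[CH:7]=[O:4]>>c1ccc(O[C:1]2=[CH:8][C:5](=[O:2])[O:4][C@@H:7](C3CC3)[O:9]2)cc1`. Two bonds form, O9-C7 and C5-O4, and no bond breaks outright. On the left stands a phenyl ester: its carbonyl carbon C1 carries O9 and the phenoxy group. C1 is joined to C8, which bears one hydrogen and is double-bonded to C5, and C5 is double-bonded to O2, so that end of the molecule is a ketene. The partner is cyclopropanecarbaldehyde, with C7 double-bonded to O4 and carrying the cyclopropyl group.

Now follow the atoms with a pencil. O9 has to end up on the aldehyde carbon C7, and O4 has to end up on the ketene carbon C5. The ketene partner brings four ring atoms and the aldehyde brings two, so the product has a six-membered ring of four carbons and two oxygens. Every atom of both partners stays in the product, and neither side carries a formal charge.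

The new bonds have to be paid for elsewhere. C1-C8 rises to a double bond. O9-C1 drops to a single bond, and so do C8-C5 and C7-O4. O2-C5 is drawn as a double bond on both sides of the arrow. Count the bonds at each atom and the drawing balances: C7 trades its double bond to O4 for single bonds to O4 and O9, and C5 trades its double bond to C8 for single bonds to C8 and O4.

How high is the climb to the saddle point of this step? Each number in a solvent rests on single points at the gas-phase geometries, in electronic energy at B3LYP-D3(BJ)/def2-SVP, and is set against the gas phase; the barrier is counted from the complex of the two partners; up to 0.5 kcal/mol counts as about the same. The calculation finds for this step a barrier of 8.0 kcal/mol in the gas phase. With the conductor-like model, acetonitrile lowers the barrier by 1.2 kcal/mol; toluene lowers it by 0.6 kcal/mol. The phenoxy group stays on C1 as drawn. With SMD, acetonitrile lowers the barrier by 2.3 kcal/mol; toluene lowers it by 1.5 kcal/mol. The cyclopropyl group stays on C7 as drawn. The two continuum models part most for acetonitrile: SMD gives a barrier 1.1 kcal/mol lower than the conductor-like model. In the product as drawn, C7 is a new stereocentre. By charge is meant the IAO charge. The labelled atoms are the ester carbon C1 with its carbonyl oxygen O9, the ketene atoms C8, C5 and O2, and the aldehyde carbon C7 with its oxygen O4; at them O9-C7 and C5-O4 form, C1-C8 rises to a double bond, and O9-C1, C8-C5 and C7-O4 drop to single bonds. At the transition state the labelled atoms bear about as much charge, signs aside, as at the reactant end of the path. Take 100 steps computed alike whose labelled atoms bear about as much charge, signs aside, at the transition state: acetonitrile in the conductor-like model lowers the barrier in 46 of them, leaves it about the same in 36 and raises it in 18; this step is among the 46 with the lower barrier; in SMD acetonitrile lowers this step's barrier.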